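`C[C:9]1([CH:4]=O)[CH:5](O)[C:6]1(C)O`

C6-C5 is a ring bond of `C[C:6]1(O)[CH:5](O)[C:9]1(C)[CH:4]=O`, and it breaks in the opening step. What stands around that bond in the drawing? The ring has three members, all of them carbon. They are C9, C5 and C6. C9 bears a methyl group and the aldehyde carbon C4. C5 bears a hydrogen and a hydroxyl group. C6 bears a methyl group and a hydroxyl group. With its labels the molecule reads `C[C:9]1([CH:4]=O)[CH:5](O)[C:6]1(C)O`.

What changes besides the ring bond? In step 1 C6-C4 forms and C6-C5 and C9-C4 break. In the reactant the aldehyde carbon C4 is bonded to C9, and in the product it is bonded to C6. The methyl groups and the hydroxyl groups stay on the carbons that bear them in the reactant of this step.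

What molecule does that give? The product is `C/C(=C\O)C(C)(O)C=O`, with labels `C/[C:9](=[CH:5]\O)[C:6](C)(O)[CH:4]=O`. There is no ring in it. The three former ring carbons make an open chain with C9 in the middle. C9-C5, drawn single in the reactant, rises to a double bond in the product. C5 has its hydroxyl group on that double bond, which makes this end of the chain an enol. C6 has four neighbours: a methyl group, a hydroxyl group, C9 and C4.

What does the saddle point of this step look like? The reacting atoms C4, C9, C5 and C6 form a ring of four atoms there. On the words used for it: charges are IAO charges and bond orders are Wiberg bond orders in the IAO basis, at B3LYP-D3(BJ)/def2-SVP on the data set's geometries. The optimised structure has 1.90 Å for C6-C5 and 1.65 Å for C9-C4 and 1.59 Å for C6-C4 at the saddle point of step 1. For these three bonds the calculation finds a bond order of 0.49 for C6-C5, a bond order of 0.73 for C9-C4 and a bond order of 0.77 for C6-C4. The fourth side of that ring has a bond order of 1.27 for C9-C5.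

What does the rearrangement cost in energy?

All energies here are electronic energies, without zero-point or thermal corrections, at B3LYP-D3/TZVP in the gas phase; a barrier counts from the molecule before its step, optimised on its own. A trained classifier tied each saddle point to its reaction in the RGD1 data set, which reports no path followed from any of them at a DFT level; the energies, at B3LYP-D3/TZVP, are the set's own; bond orders and charges are ours, at B3LYP-D3(BJ)/def2-SVP on its geometries. The data set lists step 1 in the opposite direction: there the side told here as the reactant is listed as the product, and the barrier told here is counted from the data set's own energies of the saddle point and of that side.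

The ring opening with its shift of the aldehyde group has a barrier of 64.8 kcal/mol for step 1. With it comes a reaction energy of -6.9 kcal/mol for step 1. The way back has a reverse barrier of 71.7 kcal/mol for step 1.

What are the labels worth once the next step is taken up? The labels are carried from one step into the next, so that an atom has one label throughout. Where a molecule has several like atoms, which of them gets the label is our convention, no finding.

Which bonds of `C/[C:9](=[CH:5]\O)[C:6](C)(O)[CH:4]=O` does the second step touch? In this reactant C4 is bonded to C6, C6 is bonded to C9, and C9 is double-bonded to C5. In step 2 C4-C5 forms and C6-C4 breaks. The aldehyde group is the group that changes its place here as well, from one end of the three-carbon chain to the other end.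

What molecule results? It is `C/C(O)=C(/C)C(O)C=O`, with labels `C/[C:9]([CH:5](O)[CH:4]=O)=[C:6](/C)O`. The aldehyde carbon C4 stands on C5, beside the hydroxyl group and the hydrogen that C5 bears. In this step C6-C9 rises to a double bond, and C9-C5 drops to a single bond. C6 has its methyl group and its hydroxyl group on the new double bond, and the enol is at that end of the chain in the product. C9 has its methyl group in both drawings of this step.

How do the two bonds to C4 stand at the saddle point of the second step? The reacting atoms C4, C5, C9 and C6 form a ring of four atoms there. The computed geometry shows 1.95 Å for C4-C5 and 1.95 Å for C6-C4 at the saddle point of step 2. Their bond orders come out as a bond order of 0.48 for C4-C5 and a bond order of 0.47 for C6-C4. The two bonds of the three-carbon chain have a bond order of 1.19 for C6-C9 and a bond order of 1.22 for C9-C5.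

What barrier belongs to this shift? The second step has a barrier of 58.8 kcal/mol for step 2. Beside it stands a reaction energy of -1.9 kcal/mol for step 2. The way back has a reverse barrier of 60.7 kcal/mol for step 2.

What do the labels say of the two outer structures? From the first structure to the last, by the labels: C4-C5 is there at the end and was not at the start; C6-C5 and C9-C4 were there at the start and are not at the end; C6-C4 forms and breaks again on the way.

What do the two steps give when their energies are put on one scale?

We have joined these steps, which the data set holds as separate entries: one entry's product is the next entry's reactant, and its energies in the two entries agree within 0.05 kcal/mol. The numbers do not say that a molecule would take this road.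

On the last structure: the end of this chain lies 8.8 kcal/mol below the starting molecule. On the top of the profile: the saddle point of step 1, 64.8 kcal/mol above the starting molecule, is the highest point of this chain. On the two steps side by side: judged by electronic energy, step 1 is the slowest step of this chain: its barrier, 64.8 kcal/mol, is the largest, and it is also the largest rise to any later saddle point. For the second saddle point on this scale: the product of step 1 lies 6.9 kcal/mol below the starting molecule; step 2's barrier is 58.8 kcal/mol; so its saddle point lies 51.9 kcal/mol above the starting molecule.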